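The part that moves is one single bond between two rings, and in this lesson you follow that bond through three molecules. In each the step is a biaryl-type turn through the plane. You will read each drawing first and come to the energies at the end. Both geometries and energies stem from the neural network potential OrbMol v2. Keep that source in mind as you look.

Begin with `c1c2[c:4]([c:2](-[c:1]3[c:6](F)ccc[cH:3]3)[n:7]o2)[cH:8]cc1OCC(O)=O`, case A. Bond C2-C1 carries a five-membered ring, fused to a benzene ring, on one side and a fluorophenyl ring on the other, while an oxyacetic acid chain hangs from the fused benzene ring, well away from the bond. Which atoms flank the bond? Of the four atoms beside the axis of case A, N7 is bare, C4 belongs to a fused ring, C3 bears a hydrogen and C6 bears a fluorine. In the flat form of case A C4 lines up with C3, and N7 with C6. How far do the rings turn? The twist of one ring against the other of case A reads 0° in the transition structure, against about 45° at the start and about 45° at the end. Where C4 of case A passes C3, the nearest approach is H8···H3 at 1.90 Å.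

Now turn to `c1c(ccc(c1)Oc1cc(ncc1)C(=O)NCC)NC(c1cc2ccc[n:11][c:10]2[n:15](-[c:16]2[c:9](F)ccc[cH:13]2)[c:14]1=O)=O`, case B. Here N15-C16 links the ring nitrogen of a fused pair of six-membered rings to a fluorophenyl ring. From that ring pair an amide leads out through a phenyl ether to a pyridine ring with an ethyl amide on it. What stands around this bond? Of the four atoms beside the axis of case B, C14 bears a carbonyl oxygen, C10 belongs to a fused ring, C13 bears a hydrogen and C9 bears a fluorine. In the flat form of case B C10 lines up with C13, and C14 with C9. And the turn? At the transition state the twist of one ring against the other of case B comes to 11°; it is about 85° at the start and about 80° at the end. Where C10 of case B passes C13, the nearest approach is N11···H13 at 2.19 Å.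

Last comes `c1c(ccc(c1)C#N)Cn1[n:22][c:18]([c:20]2c(c1=O)cccc2)-[c:17]1[cH:23]c(Cl)c(n[c:21]1[F:19])NCCN(C)C`, case C. Its C17-C18 links a pyridine ring to a fused pair of six-membered rings with two adjacent ring nitrogens and a carbonyl. The pyridine ring also carries a chlorine and an aminoethyl chain with a dimethylamino end, and a cyanobenzyl group sits on the ring nitrogen away from the bond. Who are the neighbours this time? Of the four atoms beside the axis of case C, C21 bears a fluorine, C23 bears a hydrogen, C20 belongs to a fused ring and N22 is bare. In the flat form of case C C21 lines up with N22, and C23 with C20. Through what angles does it pass? The twist about C17-C18 of case C is about 60° at the start, 8° in the transition state and about 60° at the end. Where C21 of case C passes N22, F19···N22 closes to 2.52 Å at the transition state.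

Now for the question you came with: how do the barriers rank? The potential imitates ωB97M-V/def2-TZVPD. Take the figures in the order of the drawings. Barriers start from the first minimum, in gas-phase electronic energy. The calculation yields a barrier of 2.7 kcal/mol for case A, and beside it stands a 26.2 kcal/mol barrier for case B. The same computation gives a barrier of 11.5 kcal/mol for case C. A single starting conformer stands behind each barrier. The end minus the start of case A is 0.0 kcal/mol, too little to call one the lower. Each molecule has a single located transition state here, and others may exist. The end of case B lies at 0.0 kcal/mol against the start, which counts as level. The barriers rise in the order case A, case C, case B. The end of case C lies at 0.2 kcal/mol against the start, which counts as level. The molecules differ in more than the groups beside the axis.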